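Look at the step in front of you, `C[B@@H-:7](c1ccc([N+](=O)[O-])cc1)[N+:6](C)=[CH2:1]>>C[B:7](c1ccc([N+](=O)[O-])cc1)[N:6](C)[CH3:1]`: the H7-C1 bond has to form and the B7-H7 bond has to break. What else changes in the drawing? C1-N6 drops to a single bond, and the formal plus on N6 and the formal minus on B7 are gone on the right. Boron keeps its methyl group and its ring with the nitro group, and N6 keeps its methyl group. The step drawn here, read from left to right, is a hydride shift from boron to carbon in the Lewis adduct of a borane and an imine. The step starts from the Lewis adduct of the borane and the imine, and the B-N bond stays; the saddle point and the path are computed here for that adduct alone, in the gas phase.

Where do the structures come from? The saddle point and the minima on both sides were optimised at B3LYP-D3(BJ)/def2-SVP in gas phase, and every other level here is a single point on those structures. That leaves you with three questions. How high is the barrier at the geometry's own level? What is the reaction energy there? And how large is the shift at each of the other levels?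

Start with the geometry's own level. What follows is electronic energy at B3LYP-D3(BJ)/def2-SVP in the gas phase, with each barrier counted from the reactant at its lowest located minimum, wherever nothing else is named. For the climb to the saddle point, the calculation gives a barrier of 29.9 kcal/mol in electronic energy above the reactant at its lowest located minimum at B3LYP-D3(BJ)/def2-SVP in the gas phase. For the whole step you get a -31.0 kcal/mol reaction energy in electronic energy between the reactant and the product, each at its lowest located minimum at B3LYP-D3(BJ)/def2-SVP in the gas phase.

Now take the next level. What do you find on the same structures? Here the saddle point stands at a barrier of 29.5 kcal/mol in electronic energy above the reactant at its lowest located minimum at B3LYP/def2-SVP//B3LYP-D3(BJ)/def2-SVP in the gas phase. The whole step comes to a -32.1 kcal/mol reaction energy in electronic energy between the reactant and the product, each at its lowest located minimum at B3LYP/def2-SVP//B3LYP-D3(BJ)/def2-SVP in the gas phase. How large is the shift against the reference? With B3LYP-D3(BJ)/def2-SVP as the reference, B3LYP/def2-SVP//B3LYP-D3(BJ)/def2-SVP moves the barrier, counted from the reactant at its lowest located minimum, by no more than 0.4 kcal/mol, in electronic energy in the gas phase: the two values count as about the same.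

Finally, take the third level, where functional and basis set both differ. On those structures the calculation has a barrier of 30.2 kcal/mol in electronic energy above the reactant at its lowest located minimum at M06-2X/def2-TZVP//B3LYP-D3(BJ)/def2-SVP in the gas phase. The whole step stands at a -30.3 kcal/mol reaction energy in electronic energy between the reactant and the product, each at its lowest located minimum at M06-2X/def2-TZVP//B3LYP-D3(BJ)/def2-SVP in the gas phase. And the shift this time? With B3LYP-D3(BJ)/def2-SVP as the reference, M06-2X/def2-TZVP//B3LYP-D3(BJ)/def2-SVP moves the barrier, counted from the reactant at its lowest located minimum, by no more than 0.3 kcal/mol, in electronic energy in the gas phase: the two values count as about the same.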